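What do the two channels share? Both begin at one reactant, `C/C=[C:6](O)\[C:4](=[C:5](\C)N)[NH2:3]`, and both give one molecule on the product side. In that reactant C4 carries an amino group, is drawn with a double bond to C5 and has a single bond to C6, the carbon that bears the hydroxyl group. Both channels break C6-C4, and in both the reacting atoms form a ring of three atoms at the saddle point.

Where do they part? In channel 1, written `C/C=[C:6](O)\[C:4](=[C:5](\C)N)[NH2:3]>>C/C=[C:6](/O)[C:5](C)(N)[C-:4]=[NH2+:3]`, the new bond is C6-C5. In its product C5 holds a methyl group, an amino group, C6 and C4, and C4 is drawn with a negative formal charge beside a positively charged nitrogen. In channel 2, written `C/C(N)=[C:4](N)/[C:6](O)=[CH:7]\C>>[H]/[O+]=[C-:6]\[CH:7](C)/[C:4](N)=C(/C)N`, the new bond is C4-C7. In its product C6 is drawn with the negative formal charge, beside a positively charged oxygen. The fork is a matter of which group changes its place of attachment, and to which neighbouring carbon. How long are the changing bonds at each saddle point? How far has each come? How high is each barrier?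

A word on scheme is needed ahead of any statement on progress: charges are IAO charges and bond orders are Wiberg bond orders in the IAO basis, at B3LYP-D3(BJ)/def2-SVP on the data set's geometries.

Channel 1 comes up for inspection now. What are the two distances in its three-membered ring? The calculation gives C6-C5 at 1.77 Å and C6-C4 at 1.75 Å at the transition state of channel 1. Set side by side, C6-C5 at the transition state of channel 1, 1.77 Å, and C6-C4, 1.75 Å, are about the same. Distances alone do not tell how much of its change each bond has made, and on that point the calculation finds that C6-C5 is further along than C6-C4 at the transition state of channel 1. How is charge spread over the ring? The calculation puts a charge of -0.18 e on C4 at the transition state of channel 1, a charge of 0.19 e on C6 and a charge of 0.15 e on C5.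

The same questions go to channel 2. Its ring shows, by the calculation, C4-C7 at 1.87 Å and C6-C4 at 1.60 Å at the transition state of channel 2. On progress, at the transition state of channel 2, C6-C4 is less advanced than C4-C7. The ring atoms there carry, by the calculation, a charge of -0.08 e on C6 at the transition state of channel 2, a charge of 0.04 e on C4 and a charge of -0.05 e on C7. As to where each saddle point stands between its two sides, the calculation finds that the transition state is central in both channels.

Energies need a convention: unless something else is named, an energy here is an electronic energy at B3LYP-D3/TZVP in the gas phase, and a barrier is counted from the reactant as the data set optimised it on its own. The energies are the RGD1 data set's own, at B3LYP-D3/TZVP; the set assigned each saddle point to its reaction with a trained classifier and reports no path followed from any of them at a DFT level; bond orders and charges are ours, at B3LYP-D3(BJ)/def2-SVP on the data set's geometries.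

How high are the two barriers? By the calculation, going from channel 1 to channel 2 raises the barrier in electronic energy at B3LYP-D3/TZVP in the gas phase (above the reactant as the data set optimised it on its own) by 4.6 kcal/mol, from 59.9 kcal/mol to 64.5 kcal/mol. On that count, channel 1 is favoured over channel 2, of the channels that the data set holds from this reactant. What do the product sides cost? The calculation finds that the reaction energy in electronic energy at B3LYP-D3/TZVP in the gas phase (between the molecules of the two sides, each as the data set optimised it on its own) on channel 2, 46.1 kcal/mol, is higher than that on channel 1, 37.9 kcal/mol.

What sets the two saddle points apart in the one bond that both channels break? By the calculation, C6-C4 at the transition state of channel 1, 1.75 Å, is longer than that bond at the transition state of channel 2, 1.60 Å. Does the C6-C4 distance go along with the barrier here? In this pair the lower barrier in electronic energy at B3LYP-D3/TZVP in the gas phase goes with the longer C6-C4 distance at the transition state.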